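Let us start from what is drawn on the board. The reactant is `C=C/C=C\[C@@H](C)OC(F)(F)F`, and with labels on the reacting atoms it reads `C[C@@H:9](OC(F)(F)F)/[CH:7]=[CH:6]\[CH:3]=[CH2:4]`. C9 is a saturated carbon that carries four different things: a methyl group, a trifluoromethoxy group bound through its oxygen, the hydrogen H9, and the chain carbon C7. From C7 the chain runs through C6 and C3 out to C4, which is a terminal methylene end. C7 and C6 are drawn with a double bond between them, C3 and C4 likewise, and a single bond joins C6 to C3.

Now the product, `C/[C:9](OC(F)(F)F)=[CH:7]\[CH:6]=[CH:3]/[CH3:4]`. H9 has left C9 and sits on C4, which is now a methyl end. So H9-C9 breaks and H9-C4 forms. In the carbon chain C9-C7 rises to a double bond and C7-C6 drops to a single bond. Likewise C6-C3 rises to a double bond and C3-C4 drops to a single bond. The trifluoromethoxy group and the methyl group stay on C9, which is now an alkene carbon.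

What would one say from the structures alone? The forecaster pictured a hydrogen shift across the diene that passes through a single saddle point. The path should therefore run as one smooth event. The forecaster reasoned that the step is symmetric in character, so the two bonds to H9 should change together. On the same grounds it expected the migrating hydrogen to lie near the midpoint between C9 and C4 at the transition state. For the height, the forecaster argued that H9 must be shared between two carbons that start far apart. It thought that the pull of the trifluoromethoxy group on C9 would count slightly against the transition state, and it expected a barrier toward the upper end of the range for shifts of this kind.

Now we walk the path, and we need two conventions on the board. On energies: unless something else is named, an energy here is an electronic energy at B3LYP-D3(BJ)/def2-SVP in the gas phase, and a barrier is counted from the minimum at the reactant end of the path. On bonds: by bond order is meant the Wiberg bond order in the IAO basis.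

We look at H9 and its two carbon partners near the reactant end of the bond-changing stretch, where at 2% of the stretch of the path in which the bonds change the electronic energy at B3LYP-D3(BJ)/def2-SVP in the gas phase is 12.8 kcal/mol above the minimum at the reactant end of the path, with H9-C4 at 1.97 Å (bond order 0.05), H9-C9 at 1.10 Å (0.87).

Where is the top? The transition state comes at 50% of the stretch of the path in which the bonds change. The climb to it comes out as a barrier in electronic energy above the minimum at the reactant end of the path at B3LYP-D3(BJ)/def2-SVP in the gas phase that comes to 31.7 kcal/mol. A single-point energy on the same geometry yields a barrier in electronic energy above the minimum at the reactant end of the path at ωB97M-V/def2-TZVP//B3LYP-D3(BJ)/def2-SVP in the gas phase that comes to 36.5 kcal/mol. On the height, then, the blind forecast of 33.0 kcal/mol for the barrier in electronic energy above the minimum at the reactant end of the path at B3LYP-D3(BJ)/def2-SVP in the gas phase came out 1.3 kcal/mol too high, which counts as a hit.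

At the top itself we ask how H9 is shared between its two carbons, and at the transition state, H9-C9 and H9-C4 are about equally far along. As to where the saddle sits, the blind forecast that the transition state would be central holds: judged by how far the bond changes have come, the transition state is central.

Next we keep our eyes on the same two distances toward the product end, where at 92% of the stretch of the path in which the bonds change the electronic energy at B3LYP-D3(BJ)/def2-SVP in the gas phase is 15.5 kcal/mol above the minimum at the reactant end of the path, with H9-C4 at 1.11 Å (bond order 0.89), H9-C9 at 2.00 Å (0.06).

Two questions remain on the board. The sequence of the two bonds to H9 comes up now: the blind forecast that the two bonds would change together along the path is left without a verdict here. The forecast that the path would run in one stage holds: along the path the bonds change in one stage.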